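`COC(=O)[CH:7]=[N+:1]=[N-:2].Fc1ccccc1C[C:3]#[CH:6]`

What is the barrier of this step, and how does its value depend on the kind of energy, the level of theory and the medium?

As drawn, C7 carries the ester group and one hydrogen, and it is bonded to N1, the middle nitrogen of the diazo unit, with N2 at the end. In the alkyne, C6 is the terminal carbon with its hydrogen, and C3 carries a methylene group linked to a benzene ring with fluorine in the ortho position. The reaction is `COC(=O)[CH:7]=[N+:1]=[N-:2].Fc1ccccc1C[C:3]#[CH:6]>>COC(=O)[C@@H:7]1[N:1]=[N:2][C:3](Cc2ccccc2F)=[CH:6]1`. As drawn, from left to right, this step is a 1,3-dipolar cycloaddition of a diazo compound to an alkyne. The bonds C7-C6 and N2-C3 form. C7-N1 drops to a single bond and C6-C3 drops to a double bond. The product holds a five-membered ring of C7, N1, N2, C3 and C6, in which C7 is tetrahedral and bears the ester group.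

From these structures the forecaster expected a strongly downhill reaction because two pi bonds would be traded for two sigma bonds and a cyclic azo unit. It reasoned that the product would miss the full stabilisation of a fully conjugated ring because C7 would be tetrahedral. The forecaster judged that a diazo ester should add to an unactivated terminal alkyne moderately slowly.

How high is the climb? A number needs a convention first: the level is ωB97M-V/def2-TZVP//B3LYP-D3(BJ)/def2-SVP in the gas phase, the energies are given in electronic energy and a barrier is counted from the complex of the two partners, unless something else is named. On that footing the calculation gives a barrier of 25.8 kcal/mol at ωB97M-V/def2-TZVP//B3LYP-D3(BJ)/def2-SVP in the gas phase, in electronic energy, above the complex of the two partners. The blind forecast of 19.0 kcal/mol for the barrier in electronic energy above the complex of the two partners at ωB97M-V/def2-TZVP//B3LYP-D3(BJ)/def2-SVP in the gas phase turned out 6.8 kcal/mol too low.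

The bare electronic energy is the start of a list. The first correction brings a barrier of 26.0 kcal/mol at ωB97M-V/def2-TZVP//B3LYP-D3(BJ)/def2-SVP in the gas phase, in electronic energy with zero-point energy, above the complex of the two partners. The next one brings a barrier of 25.0 kcal/mol at ωB97M-V/def2-TZVP//B3LYP-D3(BJ)/def2-SVP in the gas phase, in enthalpy, above the complex of the two partners. The free energy of activation is the free-energy difference between the saddle point and the starting minimum. Its first value is a barrier of 27.8 kcal/mol at ωB97M-V/def2-TZVP//B3LYP-D3(BJ)/def2-SVP in the gas phase, in free energy (harmonic, 1 atm), above the complex of the two partners. A different treatment of the low modes brings a barrier of 27.2 kcal/mol at ωB97M-V/def2-TZVP//B3LYP-D3(BJ)/def2-SVP in the gas phase, in free energy (low modes after Grimme, 1 atm), above the complex of the two partners. With the other standard state, the two values are a barrier of 27.8 kcal/mol at ωB97M-V/def2-TZVP//B3LYP-D3(BJ)/def2-SVP in the gas phase, in free energy (harmonic, 1 M), above the complex of the two partners and a barrier of 27.2 kcal/mol at ωB97M-V/def2-TZVP//B3LYP-D3(BJ)/def2-SVP in the gas phase, in free energy (low modes after Grimme, 1 M), above the complex of the two partners.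

Now the level of theory. One set of structures, the saddle point and the minima on both sides as optimised at B3LYP-D3(BJ)/def2-SVP, gives a barrier in electronic energy above the complex of the two partners in the gas phase of 23.3 kcal/mol at B3LYP-D3(BJ)/def2-SVP, 24.8 kcal/mol at B3LYP-D3(BJ)/def2-TZVP, 28.6 kcal/mol at ωB97X-D/def2-TZVP and 25.8 kcal/mol at ωB97M-V/def2-TZVP. Counted as a shift, with B3LYP-D3(BJ)/def2-SVP as the reference, B3LYP-D3(BJ)/def2-TZVP//B3LYP-D3(BJ)/def2-SVP gives a barrier, counted from the complex of the two partners, that is 1.5 kcal/mol higher, in electronic energy in the gas phase. Likewise, with B3LYP-D3(BJ)/def2-SVP as the reference, ωB97X-D/def2-TZVP//B3LYP-D3(BJ)/def2-SVP gives a barrier, counted from the complex of the two partners, that is 5.3 kcal/mol higher, in electronic energy in the gas phase.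

Last comes the medium: the barrier, counted from the complex of the two partners, moves by 0.4 kcal/mol on the way from the gas phase into a conductor-like polarizable continuum model of acetonitrile, at B3LYP-D3(BJ)/def2-SVP, in electronic energy: the two values count as about the same, and the barrier, counted from the complex of the two partners, moves by 0.3 kcal/mol on the way from the gas phase into the SMD (solvation model based on density) continuum model of acetonitrile, at B3LYP-D3(BJ)/def2-SVP, in electronic energy: the two values count as about the same. The second pair runs the same way: the barrier, counted from the complex of the two partners, moves by 0.2 kcal/mol on the way from the gas phase into a conductor-like polarizable continuum model of toluene, at B3LYP-D3(BJ)/def2-SVP, in electronic energy: the two values count as about the same, and the barrier, counted from the complex of the two partners, moves by 0.4 kcal/mol on the way from the gas phase into the SMD (solvation model based on density) continuum model of toluene, at B3LYP-D3(BJ)/def2-SVP, in electronic energy: the two values count as about the same.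

Where does the step lead? The ring closure comes with a reaction energy of -38.7 kcal/mol at B3LYP-D3(BJ)/def2-SVP in the gas phase, in electronic energy, between the minima at the two ends of the path. The step also has a reaction energy of -43.2 kcal/mol at ωB97M-V/def2-TZVP//B3LYP-D3(BJ)/def2-SVP in the gas phase, in electronic energy, between the minima at the two ends of the path. The blind forecast of -42.0 kcal/mol for the reaction energy in electronic energy between the minima at the two ends of the path at ωB97M-V/def2-TZVP//B3LYP-D3(BJ)/def2-SVP in the gas phase turned out 1.2 kcal/mol too high, which counts as a hit.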